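`[H]/N=[C:4](\[N:7]=[C:1](/C)N)[N:9](C)N`

The bonds of this step change within a ring of four atoms at the saddle point: C1, N7, C4 and N9. In the reactant `[H]/N=[C:4](\[N:7]=[C:1](/C)N)[N:9](C)N` the nitrogen N9, which carries a methyl group and an amino group, is bonded to C4. C4 also bears an imine nitrogen and is joined through N7 to C1, and C1 holds a methyl group and an amino group. In the product `C[C:1](N)([N:7]=[C:4]=N)[N:9](C)N` the same N9 sits on C1. Two bonds are therefore redrawn as single bonds: N9-C1 forms and N9-C4 breaks. The bridge between the two carbons adjusts in the same step. C1-N7 drops to a single bond, and C4-N7 rises to a double bond, so that C4 ends with two double bonds to nitrogen and C1 ends with four single bonds. The hydrazine-type group thus migrates from one carbon to the other across N7, and no atom leaves the molecule.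

The saddle point and the minima on both sides of it were optimised at B3LYP-D3(BJ)/def2-SVP in the gas phase; the other levels are single points on those geometries. How high is the climb to the four-membered ring, and how much does the answer move when the level is changed? What does the dispersion term contribute, and what does the change of level to M06-2X/def2-TZVP do?

An energy needs its convention: barriers are counted from the minimum at the reactant end of the path; unless something else is named they are given in electronic energy, in the gas phase, at B3LYP-D3(BJ)/def2-SVP.

The shifts come before the barriers. For the dispersion term the calculation gives a plain statement: at B3LYP-D3(BJ)/def2-SVP, in electronic energy, the D3(BJ) dispersion term lowers the barrier, counted from the minimum at the reactant end of the path, by 1.9 kcal/mol. For the other level, going from B3LYP-D3(BJ)/def2-SVP to M06-2X/def2-TZVP//B3LYP-D3(BJ)/def2-SVP, in electronic energy in the gas phase, lowers the barrier, counted from the minimum at the reactant end of the path, by 2.2 kcal/mol.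

Now the barriers themselves, starting with the level of the geometry. The calculation gives a barrier of 47.7 kcal/mol in electronic energy above the minimum at the reactant end of the path at B3LYP-D3(BJ)/def2-SVP in the gas phase. With the dispersion term left out, it gives a barrier of 49.6 kcal/mol in electronic energy above the minimum at the reactant end of the path at B3LYP/def2-SVP//B3LYP-D3(BJ)/def2-SVP in the gas phase. The third level yields a barrier of 45.4 kcal/mol in electronic energy above the minimum at the reactant end of the path at M06-2X/def2-TZVP//B3LYP-D3(BJ)/def2-SVP in the gas phase.

The reaction energies are taken in the same order of levels. The calculation gives a reaction energy in electronic energy between the minima at the two ends of the path at B3LYP-D3(BJ)/def2-SVP in the gas phase that comes to 22.5 kcal/mol. Next comes a reaction energy in electronic energy between the minima at the two ends of the path at B3LYP/def2-SVP//B3LYP-D3(BJ)/def2-SVP in the gas phase that comes to 23.3 kcal/mol. The series closes with a reaction energy in electronic energy between the minima at the two ends of the path at M06-2X/def2-TZVP//B3LYP-D3(BJ)/def2-SVP in the gas phase that comes to 18.9 kcal/mol.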